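`COC(=O)[C:8]#[N+:3][N-:7]C.C[C:6]#[C:1]C=O`

Two bonds have to be made: C8-C1 and N7-C6. None has to break. The reaction as drawn is `COC(=O)[C:8]#[N+:3][N-:7]C.C[C:6]#[C:1]C=O>>COC(=O)[c:8]1[n:3][n:7](C)[c:6](C)[c:1]1C=O`. The step drawn here, read from left to right, is a 1,3-dipolar cycloaddition of a nitrile imine to an alkyne.

I start with the left partner. It holds a chain of three atoms: C8, N3, N7. C8 carries the ester group. N3 stands in the middle and has the formal plus charge. N7 carries a methyl group and has the formal minus charge. C8-N3 is drawn as a triple bond.

Now the right partner. C1 carries the aldehyde group. C6 carries a methyl group. C1-C6 is drawn as a triple bond too.

I map the atoms onto the right-hand side. C8 is joined to C1, and N7 is joined to C6. The product has a ring of five atoms, and I walk round it: C8, N3, N7, C6, C1, then back to C8. The ester group and the aldehyde group stand on neighbouring ring atoms. So do the two methyl groups. N3 carries no group at all. The product is drawn with no formal charges. The ester group and the aldehyde group are drawn alike on both sides, so I leave them alone.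

That settles the structures. I fix my terms now and then follow the path. Unless something else is named, an energy here is an electronic energy at B3LYP-D3(BJ)/def2-SVP in the gas phase and a barrier is counted from the complex of the two partners. Also, bond orders are Wiberg bond orders in the IAO basis. The path has a single stage.

Where does the transition state lie? The transition state is reached at 21% of the stretch of the path in which the bonds change. I look at C8-C1 and N7-C6 at that place. At 21% of the stretch of the path in which the bonds change, the electronic energy at B3LYP-D3(BJ)/def2-SVP in the gas phase is 12.0 kcal/mol above the complex of the two partners, with C8-C1 at 2.27 Å (bond order 0.22), N7-C6 at 2.52 Å (0.16).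

How high is the climb? The calculation gives a barrier of 12.0 kcal/mol at B3LYP-D3(BJ)/def2-SVP in the gas phase, in electronic energy, above the complex of the two partners. Beside it stands a barrier of 13.3 kcal/mol at ωB97M-V/def2-TZVP//B3LYP-D3(BJ)/def2-SVP in the gas phase, in electronic energy, above the complex of the two partners.

How far have the two forming bonds come at the transition state? At the transition state the two forming bonds stand, on average, at 15% of their change in bond order; under 40% counts as early and over 60% as late, so it is early; the per cent of the stretch measures something else, the place on the way.

I move on along the path and stay with C8-C1 and N7-C6. At 76% of the stretch of the path in which the bonds change, the electronic energy at B3LYP-D3(BJ)/def2-SVP in the gas phase is 43.3 kcal/mol below the complex of the two partners, with C8-C1 at 1.55 Å (bond order 1.04), N7-C6 at 1.83 Å (0.88). The path goes on beyond the point at 76% of that stretch: the energy there is still 58.4 kcal/mol above the minimum at the product end of the path. The whole step has a reaction energy of -101.7 kcal/mol at B3LYP-D3(BJ)/def2-SVP in the gas phase, in electronic energy, between the minima at the two ends of the path.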